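How close do the two reacting carbons stand at the transition state of this step? As drawn, the step is `O1c2cc([C@H](N)[CH2:7])c([N+]([O-])=O)cc2OCC1.[CH2:1]=[CH:2]C(=O)OC>>C([CH:2][CH2:1][CH2:7][C@@H](N)c1c(cc2OCCOc2c1)[N+]([O-])=O)(=O)OC`. In the substrate, C7 is a methylene carbon with an unpaired electron, bonded to a carbon that bears the amino group and the aromatic ring. That ring carries a nitro group and is fused to a ring of six atoms with two oxygens. In the methyl acrylate, C1 is the terminal carbon of the alkene, and C2, its partner in the double bond, bears the ester group. In the product, C7-C1 is a new bond, C1-C2 drops to a single bond, and the unpaired electron stands on C2, beside the ester group. One bond forms, and none breaks as drawn. What happens here is an attack of a carbon radical on an alkene bearing an acceptor group.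

Two lengths describe the transition state. How far apart are C7 and C1 there, and how much has C1-C2 stretched from a double bond? The optimised structure shows a C7-C1 separation of 2.36 Å at the transition state, with C1-C2 measuring 1.35 Å at the transition state. The alkene bond on either side of that picture shows C1-C2 at 1.32 Å at the start of the path and C1-C2 measuring 1.48 Å at the end of the path. The new bond, for its part, has C7-C1 at 1.54 Å in the path's last minimum.

What remains is the energy: how high is the transition state, and where does the step finish? For the energies, the zero is the partners' complex, in gas-phase free energy (298 K, 1 atm, Grimme's treatment of low modes). OrbMol v2 (a neural network potential) gave the energies and structures. The climb comes out as a barrier of 6.4 kcal/mol. The step as a whole carries a reaction energy of -23.7 kcal/mol between the minima at either end. The barrier counts from one conformer and arrangement of the partners, and a lower one is not ruled out. The potential stands in for ωB97M-V with def2-TZVPD.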